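`CO/[CH:1]=[CH:6]/[CH:8]=[CH2:4].c1cncc(C[CH:9]=[O:2])c1`

The bonds change in a ring of six atoms at the saddle point, C1, C6, C8, C4, O2 and C9, and the reaction as drawn shows where they sit: `CO/[CH:1]=[CH:6]/[CH:8]=[CH2:4].c1cncc(C[CH:9]=[O:2])c1>>CO[C@H:1]1[CH:6]=[CH:8][CH2:4][O:2][C@@H:9]1Cc1cccnc1`. As drawn, from left to right, this step is a hetero-Diels-Alder reaction of a diene with a heterodienophile. On the left, C1 carries the methoxy group at one end of the four-carbon chain, and C9 is the aldehyde carbon, joined through a methylene to the pyridine ring. Two bonds form, C1-C9 and C4-O2. C9-O2 drops to a single bond, and C1-C6 and C8-C4 drop to single bonds as well, while C6-C8 rises to a double bond. The product has a six-membered ring with one oxygen in it.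

As a synthetic chemist, I want to ask two plain things of this step: how high is the barrier, and what is the reaction energy? The saddle point and the minima on both sides were optimised at B3LYP-D3(BJ)/def2-SVP, and every other level here is a single point on those geometries. For the numbers, unless the sentence names something else, read every energy as electronic energy at B3LYP-D3(BJ)/def2-SVP in the gas phase and every barrier as measured from the separated molecules. On the optimised structures, the calculation finds a barrier that comes to 21.4 kcal/mol in electronic energy above the separated molecules at B3LYP-D3(BJ)/def2-SVP in the gas phase. For the whole step it has a reaction energy of -22.1 kcal/mol in electronic energy between the separate, relaxed molecules of the two sides at B3LYP-D3(BJ)/def2-SVP in the gas phase.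

What does each of the other levels give for these two quantities, and how far does each barrier stand from that first value? Take first the functional of the geometry on another basis set. Here the step has a barrier that comes to 26.2 kcal/mol in electronic energy above the separated molecules at B3LYP-D3(BJ)/def2-TZVP//B3LYP-D3(BJ)/def2-SVP in the gas phase. Beside that barrier stands a reaction energy of -15.5 kcal/mol in electronic energy between the separate, relaxed molecules of the two sides at B3LYP-D3(BJ)/def2-TZVP//B3LYP-D3(BJ)/def2-SVP in the gas phase. From B3LYP-D3(BJ)/def2-SVP to B3LYP-D3(BJ)/def2-TZVP//B3LYP-D3(BJ)/def2-SVP the barrier, counted from the separated molecules, rises by 4.8 kcal/mol; both barriers are in electronic energy in the gas phase.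

Now come other functionals, all on that same basis set. The first of them gives the step a barrier that comes to 23.2 kcal/mol in electronic energy above the separated molecules at PBE0-D3(BJ)/def2-TZVP//B3LYP-D3(BJ)/def2-SVP in the gas phase. Its two sides are separated by a reaction energy of -24.8 kcal/mol in electronic energy between the separate, relaxed molecules of the two sides at PBE0-D3(BJ)/def2-TZVP//B3LYP-D3(BJ)/def2-SVP in the gas phase. From B3LYP-D3(BJ)/def2-SVP to PBE0-D3(BJ)/def2-TZVP//B3LYP-D3(BJ)/def2-SVP the barrier, counted from the separated molecules, rises by 1.8 kcal/mol; both barriers are in electronic energy in the gas phase.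

The second brings a barrier that comes to 27.5 kcal/mol in electronic energy above the separated molecules at M06-2X/def2-TZVP//B3LYP-D3(BJ)/def2-SVP in the gas phase. With it goes a reaction energy of -23.5 kcal/mol in electronic energy between the separate, relaxed molecules of the two sides at M06-2X/def2-TZVP//B3LYP-D3(BJ)/def2-SVP in the gas phase. From B3LYP-D3(BJ)/def2-SVP to M06-2X/def2-TZVP//B3LYP-D3(BJ)/def2-SVP the barrier, counted from the separated molecules, rises by 6.1 kcal/mol; both barriers are in electronic energy in the gas phase.

The third brings a barrier that comes to 29.2 kcal/mol in electronic energy above the separated molecules at ωB97X-D/def2-TZVP//B3LYP-D3(BJ)/def2-SVP in the gas phase. Alongside stands a reaction energy of -21.5 kcal/mol in electronic energy between the separate, relaxed molecules of the two sides at ωB97X-D/def2-TZVP//B3LYP-D3(BJ)/def2-SVP in the gas phase. From B3LYP-D3(BJ)/def2-SVP to ωB97X-D/def2-TZVP//B3LYP-D3(BJ)/def2-SVP the barrier, counted from the separated molecules, rises by 7.8 kcal/mol; both barriers are in electronic energy in the gas phase.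

One pairing remains, that third functional on a different basis set. The step then carries a barrier that comes to 27.4 kcal/mol in electronic energy above the separated molecules at ωB97X-D/6-311+G(d,p)//B3LYP-D3(BJ)/def2-SVP in the gas phase. Its partner number is a reaction energy of -23.2 kcal/mol in electronic energy between the separate, relaxed molecules of the two sides at ωB97X-D/6-311+G(d,p)//B3LYP-D3(BJ)/def2-SVP in the gas phase. From B3LYP-D3(BJ)/def2-SVP to ωB97X-D/6-311+G(d,p)//B3LYP-D3(BJ)/def2-SVP the barrier, counted from the separated molecules, rises by 6.0 kcal/mol; both barriers are in electronic energy in the gas phase.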